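`Br[C:6]#[N+:3][O-:8].C[CH:2]=[S:9]`

Both reactions start from the same partner, `C[CH:2]=[S:9]`, and both end in a five-membered ring that holds S9 and O8. What a sceptic needs first is the exact change, and that has to be read from the drawn reactions. The bromo reaction is `Br[C:6]#[N+:3][O-:8].C[CH:2]=[S:9]>>C[C@@H:2]1[O:8][N:3]=[C:6](Br)[S:9]1`. The hydrogen reaction is `[CH:6]#[N+:3][O-:8].C[CH:2]=[S:9]>>C[C@@H:2]1[O:8][N:3]=[CH:6][S:9]1`.

In each reaction, C6-S9 and O8-C2 are the two new bonds, N3-C6 drops from a triple to a double bond, and S9-C2 drops to a single bond. One thing differs: the group on C6, which is bromo in one member and hydrogen in the other. This group sits directly on a reacting atom: C6 is one end of the new bond C6-S9.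

That leaves three things to establish. What does the group do to the barrier? What does the transition state look like in each member? Where does each step end?

Any energy needs its terms stated: the level is ωB97M-V/def2-TZVP//B3LYP-D3(BJ)/def2-SVP in the gas phase and the energies are given in electronic energy, unless something else is named; a barrier is counted from the separated molecules. The barrier question now has an answer: going from the hydrogen member to the bromo member lowers the barrier in electronic energy above the separated molecules at ωB97M-V/def2-TZVP//B3LYP-D3(BJ)/def2-SVP in the gas phase by 2.8 kcal/mol, from 5.0 kcal/mol to 2.2 kcal/mol.

That difference leaves the structures open. Before any bond is judged at the saddle point, a measure has to be fixed: bond orders are Wiberg bond orders in the IAO basis, at B3LYP-D3(BJ)/def2-SVP.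

The next bond to ask about is C6-S9, the new bond on the atom that carries the group. Then comes O8-C2, the other new bond in the ring of five reacting atoms. How far has each come in each member, and how evenly do they change? In the calculation, the two members are about the same in the mean share of their change in bond order that the two forming bonds have made, the share of its change in bond order that C6-S9 has made, the share of its change in bond order that O8-C2 has made and the synchronicity, all at the transition state.

Where on the path does the saddle point stand? Here the computed path is plain: the transition state is early in both members.

What remains is the end of the step. For the two products, the reaction energy in electronic energy between the separate, relaxed molecules of the two sides at ωB97M-V/def2-TZVP//B3LYP-D3(BJ)/def2-SVP in the gas phase for the bromo member, -55.2 kcal/mol, is lower than that for the hydrogen member, -48.6 kcal/mol.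

One check is left: how much of the comparison hangs on the method? The energies computed along with the geometries offer a second view of the two barriers. There, the barrier in electronic energy above the separated molecules at B3LYP-D3(BJ)/def2-SVP in the gas phase for the bromo member, -1.6 kcal/mol, is lower than that for the hydrogen member, 1.4 kcal/mol.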